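Picture yourself with nothing but two drawings, `C[N:9]1C[C:8](C)([OH:2])[CH2:5]1` and `C[N:9]1C[C@:8]1(C)[CH2:5][OH:2]`. The forecaster thought at once of a swap of two groups between two neighbouring ring carbons. It reasoned that nitrogen and oxygen would trade places in one compact array of four atoms. The forecaster pictured both moving atoms as partly bonded to both carbons in that array.

What can you read off the drawings yourself? In the reactant N9 sits in a ring of four atoms, and C8 carries a methyl group and the hydroxyl oxygen O2. In the product N9 sits in a ring of three atoms, and O2 is bonded to C5, which stands outside that ring. Four bonds differ between the two drawings. C8-N9 forms and C5-O2 forms. C8-O2 breaks and C5-N9 breaks. The four reacting atoms make a ring of four at the transition state.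

How high did the forecaster put the barrier? It reasoned that the electron pairs needed for the swap would be tied up in strong single bonds. The forecaster argued that both carbons would have to take on extra partners at once. It thought that the two sides should lie close in energy, so that no pull from the product would help. The forecaster judged that the methyl group and the lone pairs on nitrogen and oxygen could give only some assistance in a neutral molecule with no catalyst. From this it expected a costly step.

And the look of the saddle point? The forecaster reasoned that a step with little energy change and evenly changing bonds should have a central transition state. It expected the two breaking bonds to be clearly stretched there.

Now to the calculation, geometry before energy. At the saddle point it gives lengths of 2.04 Å for C8-N9 and 2.06 Å for C5-O2 and 1.96 Å for C8-O2 and 2.19 Å for C5-N9 at the transition state. You need one convention before bond orders come in: by bond order is meant the Wiberg bond order in the IAO basis, by charge the IAO charge, at B3LYP-D3(BJ)/def2-SVP on the data set's geometries. On the two breaking bonds, the bond order of C8-O2 at the transition state, 0.38, and that of C5-N9, 0.37, are about the same. On the two forming bonds, the bond order of C5-O2 at the transition state, 0.35, is larger than that of C8-N9, 0.28. How far has each kind of bond come? C8-O2 has made 63% of its change in bond order at the transition state, and C8-N9 has made 29% of its change in bond order. On average the four forming and breaking bonds stand at 47% of their change in bond order.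

Next the energies, and again a convention: energies are given in electronic energy at B3LYP-D3/TZVP in the gas phase, unless something else is named, and a barrier is counted from the reactant as the data set optimised it on its own. The energies are the RGD1 data set's own, at B3LYP-D3/TZVP; the set assigned the saddle point to this reaction with a trained classifier and reports no path followed from it at a DFT level; bond orders and charges are ours, at B3LYP-D3(BJ)/def2-SVP on the data set's geometries. For the forward direction the calculation gives an 84.0 kcal/mol barrier in electronic energy at B3LYP-D3/TZVP in the gas phase (above the reactant as the data set optimised it on its own). Between the two sides it gives a reaction energy of 7.6 kcal/mol in electronic energy at B3LYP-D3/TZVP in the gas phase (between the molecules of the two sides, each as the data set optimised it on its own). At this level the calculation puts the two sides further apart in energy than the forecaster expected, with the product higher. For the way back it gives a 76.4 kcal/mol reverse barrier in electronic energy at B3LYP-D3/TZVP in the gas phase (above the product as the data set optimised it on its own).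

Now the verdicts, item by item. On the bond from the tertiary carbon to oxygen: the blind forecast of 2.00 Å for C8-O2 at the transition state is 0.04 Å longer than the calculated value and counts as a hit. On the ring bond to nitrogen: the forecast of 2.05 Å for C5-N9 is 0.14 Å shorter than the calculated value and counts as a hit. On where the saddle point lies: the blind forecast that the transition state would be central holds: the saddle point is central. On the height of the barrier: the blind forecast of 56.0 kcal/mol for the barrier in electronic energy at B3LYP-D3/TZVP in the gas phase (above the reactant as the data set optimised it on its own) lies 28.0 kcal/mol under the calculated value.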